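I start with what the forecaster had in hand: the two drawn structures, the list of bonds that change, the shape of the transition state, the method and the medium. It had no energy, no length, no bond order. I keep that line sharp.

The reactant is `CNC(=O)[C@H:2]([CH2:6][CH:1]=[CH2:4])[CH:5]=[CH2:9]`. I read it off. C2 carries the methylamide group, the allyl arm that begins at C6, and the vinyl group made of C5 and C9. The product is `CNC(=O)/[CH:2]=[CH:5]\[CH2:9][CH2:4][CH:1]=[CH2:6]`. C6-C2 breaks. C4-C9 forms. C2-C5 rises to a double bond and C1-C6 rises to a double bond. C4-C1 drops to a single bond, and C5-C9 drops to a single bond. Six carbons take part, and at the transition state they make a ring of six atoms in a chair.

Now the forecast. The forecaster reasoned that the amide carbonyl on C2 would stabilise the three-carbon fragment that emerges as the old bond stretches. It expected the breaking bond to be stretched further than the forming one at the saddle point. The forecaster argued that the new double bond next to the amide would make the step release energy, and that this should pull the barrier below that of an unsubstituted hexadiene. It also assumed a compact reactant conformer as the starting point. The forecaster judged that advanced breaking and partial making should leave the transition state midway along the path.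

On to the computed geometry. I take the new bond. The optimised saddle point has C4-C9 at 2.16 Å at the transition state. On this distance, the forecast of 2.05 Å for C4-C9 was 0.11 Å too short, which counts as a hit. I move to the old bond, which starts with C6-C2 at 1.56 Å at the reactant end of the path. The stretch brings C6-C2 at 2.11 Å at the transition state. The forecast of 2.25 Å for C6-C2 was 0.14 Å too long, which counts as a hit.

Next question: how far have the bonds come? I need a convention here: the charges are IAO charges and the bond orders are of Wiberg's kind, in the IAO basis, at B3LYP-D3(BJ)/def2-SVP. By that count, C4-C9 stands at 42% of its change in bond order at the transition state, and C6-C2 stands at 53% of its change in bond order. For the pair, the two forming and breaking bonds have made 47% of their change in bond order on average. As to where the saddle point lies, the blind forecast that the transition state would be central holds: the transition state is central.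

Only the height is left. I fix the terms: unless something else is named, an energy here is an electronic energy at ωB97M-V/def2-TZVP on geometries from B3LYP-D3(BJ)/def2-SVP in the gas phase, and a barrier is counted from the reactant at its lowest located minimum. The calculation finds a 37.2 kcal/mol barrier in electronic energy above the reactant at its lowest located minimum at ωB97M-V/def2-TZVP//B3LYP-D3(BJ)/def2-SVP in the gas phase. Against that number, the blind forecast of 29.0 kcal/mol for the barrier in electronic energy above the reactant at its lowest located minimum at ωB97M-V/def2-TZVP//B3LYP-D3(BJ)/def2-SVP in the gas phase was 8.2 kcal/mol too low.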